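`CC/[CH:1]=[N+:3](/C)[CH2-:7].CC[C:4]#[CH:8]`

What happens to this ring closure when the ethyl group on the alkyne is replaced by a methoxy group?

Let us begin with what stays the same in both reactions. The partner of the alkyne is `[CH2-:7]/[N+:3](C)=[CH:1]\CC` each time: N3 is double-bonded to C1 and singly bonded to C7, with a positive formal charge on N3 and a negative one on C7. The alkyne end C8 carries a hydrogen in both members. Here is the ethyl member as drawn: `CC/[CH:1]=[N+:3](/C)[CH2-:7].CC[C:4]#[CH:8]>>CC[C@@H:1]1[N:3](C)[CH2:7][C:4](CC)=[CH:8]1`. C1-C8 forms and C7-C4 forms, so a five-membered ring closes, and C1-N3 drops to a single bond while C4-C8 drops from a triple to a double bond.

Now the one change. The ethyl member starts from `[CH:8]#[C:4]CC`, and the methoxy member starts from `[CH:8]#[C:4]OC`, where an oxygen joins the group to C4. The varied group therefore sits directly on an atom that gains a bond. Does the barrier change, and in which direction? Which new bond responds?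

Let us settle the energy convention: unless something else is named, barriers are counted from the separated molecules and given in electronic energy, in the gas phase, at ωB97M-V/def2-TZVP//B3LYP-D3(BJ)/def2-SVP. For this pair of reactions, from the methoxy member to the ethyl member the barrier in electronic energy above the separated molecules at ωB97M-V/def2-TZVP//B3LYP-D3(BJ)/def2-SVP in the gas phase goes up by 1.9 kcal/mol, from 1.1 kcal/mol to 3.0 kcal/mol.

Turn now to the two transition states. To describe how far each bond has come, bond orders are Wiberg bond orders in the IAO basis, at B3LYP-D3(BJ)/def2-SVP. C4 carries the changed group, so start with C7-C4. In the optimised structures, C7-C4 at the transition state of the methoxy member, 2.45 Å, is shorter than that bond at the transition state of the ethyl member, 2.51 Å. In bond order, the share of its change in bond order that C7-C4 has made at the transition state of the methoxy member, 17%, and that at the transition state of the ethyl member, 19%, are about the same.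

The other new bond is C1-C8, and C8 is the neighbour of C4. Its length comes out like this: C1-C8 at the transition state of the methoxy member, 2.76 Å, is longer than that bond at the transition state of the ethyl member, 2.50 Å. Its bond order gives a second view: the share of its change in bond order that C1-C8 has made at the transition state of the ethyl member, 19%, is larger than that at the transition state of the methoxy member, 12%.

How do the two new bonds compare inside each member? By length, C1-C8 at the transition state of the ethyl member, 2.50 Å, and C7-C4, 2.51 Å, are about the same, while C7-C4 at the transition state of the methoxy member, 2.45 Å, is shorter than C1-C8, 2.76 Å. By bond order, C7-C4 and C1-C8 are about equally far along at the transition state of the ethyl member, and C7-C4 and C1-C8 are about equally far along at the transition state of the methoxy member. Where do these saddle points lie along the path? The calculation places them like this: the transition state is early in both members.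

Where does each step end? The methoxy member closes to `CC[C@H]1C=C(OC)CN1C`, and the ethyl member closes to `CCC1=C[C@H](CC)N(C)C1`. Between these two endpoints, the reaction energy in electronic energy between the separate, relaxed molecules of the two sides at ωB97M-V/def2-TZVP//B3LYP-D3(BJ)/def2-SVP in the gas phase for the ethyl member, -85.5 kcal/mol, is higher than that for the methoxy member, -96.5 kcal/mol.

A second pair of barriers stands beside the first: the barrier in electronic energy above the separated molecules at B3LYP-D3(BJ)/def2-SVP in the gas phase for the methoxy member, -1.2 kcal/mol, is lower than that for the ethyl member, 0.2 kcal/mol.

Which distance at the transition state goes along with the barrier in this pair?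

In this pair the lower barrier in electronic energy above the separated molecules at ωB97M-V/def2-TZVP//B3LYP-D3(BJ)/def2-SVP in the gas phase goes with the longer C1-C8 distance at the transition state.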